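Question: in the reaction `CO[C-:7]([CH:3]=[CH2:2])[N+:9]#[C:8]C>>CO[C:7]1=[CH:3][CH2:2][C:8](C)=[N:9]1` and in its partner `COC(OC)[C-:7]([CH:3]=[CH2:2])[N+:9]#[C:8]C>>COC(OC)[C:7]1=[CH:3][CH2:2][C:8](C)=[N:9]1`, what does the group on C7 do to the barrier and to the transition state?

In both reactants C7 is bonded to N9 and to C3. N9 has a triple bond to C8, which bears a methyl group, and C3 has a double bond to the terminal C2. The third substituent on C7 is the one difference: a methoxy group, attached through oxygen, in the methoxy member, and a dimethoxymethyl group, attached through its central carbon, in the dimethoxymethyl member. The drawn product is a five-membered ring. C8-C2 is the new bond that closes it. As drawn, C7-C3 rises to a double bond, C3-C2 drops to a single bond and C8-N9 drops to a double bond. The varied group sits on neither end of the new bond: one atom, N9, stands between C7 and C8, and one atom, C3, stands between C7 and C2.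

How high is the barrier with each group? Barriers are counted from the reactant at its lowest located minimum; unless something else is named they are given in electronic energy, in the gas phase, at ωB97M-V/def2-TZVP//B3LYP-D3(BJ)/def2-SVP. In the calculation, from the methoxy member to the dimethoxymethyl member the barrier in electronic energy above the reactant at its lowest located minimum at ωB97M-V/def2-TZVP//B3LYP-D3(BJ)/def2-SVP in the gas phase goes up by 1.3 kcal/mol, from 7.8 kcal/mol to 9.1 kcal/mol. As a second figure for the pair, the barrier in electronic energy above the reactant at its lowest located minimum at B3LYP-D3(BJ)/def2-SVP in the gas phase for the methoxy member, 10.1 kcal/mol, is lower than that for the dimethoxymethyl member, 12.3 kcal/mol.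

What do the two transition states look like? By bond order is meant the Wiberg bond order in the IAO basis, by charge the IAO charge, at B3LYP-D3(BJ)/def2-SVP. On the position along the path, the transition state is early in both members. How far has C8-C2 come in each member? In the optimised structures, the share of its change in bond order that C8-C2 has made at the transition state of the methoxy member, 24%, and that at the transition state of the dimethoxymethyl member, 25%, are about the same. Where does each step end? For the ring products, the reaction energy in electronic energy between the separate, relaxed molecules of the two sides at ωB97M-V/def2-TZVP//B3LYP-D3(BJ)/def2-SVP in the gas phase for the dimethoxymethyl member, -52.0 kcal/mol, is higher than that for the methoxy member, -54.4 kcal/mol.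

The two ends of the new bond come next. At the methylene end, the charge on C2 at the transition state of the methoxy member, -0.29 e, is more positive than that at the transition state of the dimethoxymethyl member, -0.33 e. At the end bonded to nitrogen, the charge on C8 at the transition state of the methoxy member, 0.01 e, is more negative than that at the transition state of the dimethoxymethyl member, 0.06 e. How does the charge on C8 line up with the barrier in this pair?

In this pair the lower barrier in electronic energy above the reactant at its lowest located minimum at ωB97M-V/def2-TZVP//B3LYP-D3(BJ)/def2-SVP in the gas phase goes with the less positive charge on C8 at the transition state.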